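What does the barrier of the step `CO[C:7]([CH:9]=[CH2:5])=[CH2:1].O=C1C=C(Cl)C(=O)[CH:4]=[CH:6]1>>CO[C:7]1=[CH:9][CH2:5][C@@H:4]2C(=O)C(Cl)=CC(=O)[C@@H:6]2[CH2:1]1` come to at three levels of theory, when the structures are optimised at one of them?

The ring of atoms in which the bonds change holds six atoms at the saddle point: C1, C7, C9, C5, C4 and C6. C1, C7, C9 and C5 are the carbon chain of `[CH2:5]=[CH:9][C:7](=[CH2:1])OC`, with the methoxy group on C7. C4 and C6 are the ring double bond of `O=C1[CH:6]=[CH:4]C(=O)C(Cl)=C1` that carries no chlorine. Two bonds form, C5-C4 and C1-C6. C9-C7 rises to a double bond, while C5-C9, C7-C1 and C4-C6 each drop to a single bond. As drawn, from left to right, this step is a Diels-Alder reaction. The saddle point is endo: the rest of the ring that holds C4 and C6 points towards C9 and C7.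

The saddle point and the minima on both sides were optimised at B3LYP-D3(BJ)/def2-SVP, and each other level is a single point on those structures. What does each single point do to the barrier, and how high is the barrier then? What happens to the reaction energy? For the energies, the level is B3LYP-D3(BJ)/def2-SVP in the gas phase and the energies are given in electronic energy, unless something else is named; a barrier is counted from the separated molecules.

Take the shifts in turn, beginning with the single point that changes the basis set alone. From B3LYP-D3(BJ)/def2-SVP to B3LYP-D3(BJ)/def2-TZVP//B3LYP-D3(BJ)/def2-SVP the barrier, counted from the separated molecules, rises by 4.6 kcal/mol; both barriers are in electronic energy in the gas phase. The other single point changes functional and basis set at once. From B3LYP-D3(BJ)/def2-SVP to B3LYP/6-31G(d)//B3LYP-D3(BJ)/def2-SVP the barrier, counted from the separated molecules, rises by 13.3 kcal/mol; both barriers are in electronic energy in the gas phase.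

Now the barriers themselves, in the same order. The step starts from a barrier of 4.7 kcal/mol at B3LYP-D3(BJ)/def2-SVP in the gas phase, in electronic energy, above the separated molecules. The basis-set single point gives a barrier of 9.3 kcal/mol at B3LYP-D3(BJ)/def2-TZVP//B3LYP-D3(BJ)/def2-SVP in the gas phase, in electronic energy, above the separated molecules. The remaining single point gives a barrier of 18.0 kcal/mol at B3LYP/6-31G(d)//B3LYP-D3(BJ)/def2-SVP in the gas phase, in electronic energy, above the separated molecules.

The reaction energies come in the same order too. For the step as drawn, the calculation finds a reaction energy of -43.8 kcal/mol at B3LYP-D3(BJ)/def2-SVP in the gas phase, in electronic energy, between the separate, relaxed molecules of the two sides. Next stands a reaction energy of -35.8 kcal/mol at B3LYP-D3(BJ)/def2-TZVP//B3LYP-D3(BJ)/def2-SVP in the gas phase, in electronic energy, between the separate, relaxed molecules of the two sides. The remaining single point brings a reaction energy of -33.9 kcal/mol at B3LYP/6-31G(d)//B3LYP-D3(BJ)/def2-SVP in the gas phase, in electronic energy, between the separate, relaxed molecules of the two sides. Outside that comparison, ωB97M-V/def2-TZVP, which benchmarks usually find more accurate, gives this step a barrier of 12.7 kcal/mol and a reaction energy of -45.3 kcal/mol on the same geometries.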